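A: Start with the reactant as drawn, `[H]/N=C1\[CH-:3][C@@H:8](C#N)[N+:7]1=C`. It holds a four-membered ring. N7 is a ring atom with a formal positive charge and carries an exocyclic methylene group through a double bond. C8 is the ring carbon beside it and bears the cyano group and a hydrogen. C3 is the ring carbon on the other side of C8, drawn with a formal negative charge. The fourth ring atom is the carbon that carries the exocyclic imine, and it links C3 back to N7.

B: And the product?

A: `[H]/N=C(\[CH:3]=[CH:8]\C#N)[N:7]=C`, an open chain with no formal charges. The ring bond C8-N7 breaks. C8-C3 rises to a double bond. N7 keeps its methylene group and stays attached to the imine carbon.

B: Then there are things to ask. How long is the ring bond at points along the way, and what does it cost? Where on the path does the transition state lie? How high is the barrier? Does the path have an intermediate halt?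

A: Two conventions come in ahead of any number. On the electronic quantities, charges are IAO charges and bond orders are Wiberg bond orders in the IAO basis. On the energies, energies are given in electronic energy at B3LYP-D3(BJ)/def2-SVP in the gas phase, unless something else is named, and a barrier is counted from the minimum at the reactant end of the path.

B: Begin near the reactant end. What I want to see there is the bond between the cyano-bearing carbon and the ring nitrogen.

A: In the calculation, at 4% of the stretch of the path in which the bonds change the electronic energy at B3LYP-D3(BJ)/def2-SVP in the gas phase is 6.5 kcal/mol above the minimum at the reactant end of the path, with C8-N7 at 1.60 Å (bond order 0.86).

B: Next, the top of the profile. Where is it?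

A: The computed path says that the transition state lies at 30% of the stretch of the path in which the bonds change. In terms of bond progress, judged by how far the bond changes have come, the transition state is early.

B: And the ring bond at that place?

A: There, at 30% of the stretch of the path in which the bonds change the electronic energy at B3LYP-D3(BJ)/def2-SVP in the gas phase is 12.1 kcal/mol above the minimum at the reactant end of the path, with C8-N7 at 1.81 Å (bond order 0.59).

B: How does that compare with the bond's own midpoint of change?

A: For that bond, C8-N7 reaches half of its change at 39% of the stretch of the path in which the bonds change.

B: Give the barrier as such, and a second opinion on it if there is one.

A: The ring opening has a barrier of 12.1 kcal/mol in electronic energy above the minimum at the reactant end of the path at B3LYP-D3(BJ)/def2-SVP in the gas phase. A single-point energy on the same geometries yields a barrier of 14.4 kcal/mol in electronic energy above the minimum at the reactant end of the path at ωB97M-V/def2-TZVP//B3LYP-D3(BJ)/def2-SVP in the gas phase.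

B: Is there any halt on the way, or does it run through?

A: As to its form, the path has a single stage.

B: Then look at the product side. The thing to watch is again the separation of C8 and N7, now with the chain opening out, and where the energy stands against the starting ring.

A: On that side, at 77% of the stretch of the path in which the bonds change the electronic energy at B3LYP-D3(BJ)/def2-SVP in the gas phase is 4.8 kcal/mol below the minimum at the reactant end of the path, with C8-N7 at 2.21 Å (bond order 0.12).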